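`[H]/[N:2]=[CH:6]/[C:8](C)(O)[OH:3]`

Begin with the ring of four reacting atoms at the saddle point, N2, C6, C8 and O3, and look at the step that brings them together: `[H]/[N:2]=[CH:6]/[C:8](C)(O)[OH:3]>>C[C:8]1(O)[NH:2][CH:6]1[OH:3]`. A carbon-nitrogen bond forms, a carbon-oxygen bond forms, a carbon-oxygen bond breaks and a carbon-nitrogen double bond becomes a single bond: this pattern the step shares with the other members of its class, steps that start from one molecule, all from a public data set, all recomputed at one level. In the steps of one class the same bonds change and the same ones share an atom; the members have at most 9 non-hydrogen atoms.

What do you have on the left? You have one open-chain molecule. N2 carries one hydrogen and a double bond to C6, C6 carries one hydrogen and is joined to C8, and C8 carries a methyl group and two hydroxyl groups. Of the two oxygens on C8, O3 is the one that reacts, and you can tell them apart by its label. Which bonds change between the labelled atoms? C8-O3 breaks, C6-O3 forms, C8-N2 forms, and C6-N2 drops to a single bond. What do you find on the right? The new feature of the product is a three-membered ring of C6, C8 and N2. In that ring, N2 bears its hydrogen, C6 bears its hydrogen and the hydroxyl group of O3, and C8 bears the methyl group and the remaining hydroxyl group.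

Measured from the minimum at the reactant end of the path, the two barriers share one level, B3LYP-D3(BJ)/def2-SVP in the gas phase, which also gave geometries and harmonic frequencies; in this class one molecule passes through the saddle point. To the electronic barrier is added the change in zero-point energy, the energy that a molecule's vibrations keep even at absolute zero. With zero-point energy the barrier of this step reads 65.2 kcal/mol, in electronic energy 67.3 kcal/mol: they differ by the correction, -2.1 kcal/mol. Over 64 counted steps of the class: a median correction of -2.2 kcal/mol, -3.2 kcal/mol to -1.3 kcal/mol for four in five; this step's correction lies inside that range. Taking 2.2 kcal/mol off the electronic barrier of each of these steps gave the one with zero-point energy to within 1.0 kcal/mol in at least four cases in five: the margin to keep. For this step the median correction gives 65.1 kcal/mol, the computed barrier 65.2 kcal/mol: a gap of 0.1 kcal/mol, inside the margin.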